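Question: how high is the barrier for the transfer of two hydrogens from `[BH3-][NH3+]` to `O=C1CCOCC1`, and how does that number depend on how it is quoted?

Read the structures as drawn. In `[BH3-:3][NH3+:9]` boron B3 carries a formal negative charge and the hydrogen H3, while its neighbour N9 carries a formal positive charge and the hydrogen H9. In `C1C[C:2](=[O:5])CCO1` the carbonyl carbon C2 sits in a six-membered ring between two methylene groups, with an ether oxygen across the ring. In the step, H3-C2 forms and B3-H3 breaks. Likewise H9-O5 forms and H9-N9 breaks. C2-O5 drops to a single bond. The products are `BN` and `OC1CCOCC1`.

The forecaster reasoned that a ketone carbon should take up a hydride less readily than an aldehyde carbon would. It thought the ether oxygen could help only slightly, through an inductive pull. The forecaster judged that breaking two bonds to hydrogen at once would be costly. For the reaction energy, the forecaster expected the change from carbonyl to alcohol to release energy, and it assumed that the change on the boron and nitrogen side would be roughly neutral.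

Now the convention: energies are given in electronic energy at ωB97M-V/def2-TZVP//B3LYP-D3(BJ)/def2-SVP in the gas phase, unless something else is named, and a barrier is counted from the separated molecules. The saddle point comes out with a barrier of 4.5 kcal/mol in electronic energy above the separated molecules at ωB97M-V/def2-TZVP//B3LYP-D3(BJ)/def2-SVP in the gas phase. On the height of the step, the blind forecast of 27.0 kcal/mol for the barrier in electronic energy above the separated molecules at ωB97M-V/def2-TZVP//B3LYP-D3(BJ)/def2-SVP in the gas phase lies 22.5 kcal/mol over the calculated value. The blind forecast of -17.0 kcal/mol for the reaction energy in electronic energy between the separate, relaxed molecules of the two sides at ωB97M-V/def2-TZVP//B3LYP-D3(BJ)/def2-SVP in the gas phase lies 4.1 kcal/mol over the calculated value.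

Next, the kind of energy. With vibrations at absolute zero included, going from electronic energy to electronic energy with zero-point energy at B3LYP-D3(BJ)/def2-SVP in the gas phase moves the barrier, counted from the separated molecules, by 1.0 kcal/mol, which counts as about the same. For the thermal step, going from electronic energy to enthalpy at B3LYP-D3(BJ)/def2-SVP in the gas phase lowers the barrier, counted from the separated molecules, by 2.0 kcal/mol. With the harmonic treatment, the calculation finds a barrier of 14.9 kcal/mol in free energy (harmonic, 1 atm) above the separated molecules at ωB97M-V/def2-TZVP//B3LYP-D3(BJ)/def2-SVP in the gas phase. The standard state of a free energy fixes the concentration or pressure at which every species is counted, and for dissolved species the usual choice is one mole per litre.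

Then the level of theory: keeping the structures of the saddle point and of the minima on both sides as B3LYP-D3(BJ)/def2-SVP gave them, the barrier in electronic energy above the separated molecules in the gas phase is -0.9 kcal/mol at B3LYP-D3(BJ)/def2-SVP, 7.7 kcal/mol at B3LYP/6-31G(d), 2.7 kcal/mol at B3LYP-D3(BJ)/def2-TZVP, 3.8 kcal/mol at ωB97X-D/def2-TZVP and 4.5 kcal/mol at ωB97M-V/def2-TZVP.

The answer in free energy, with the low modes treated and the molar standard state, is a barrier of 13.4 kcal/mol in free energy (low modes after Grimme, 1 M) above the separated molecules at ωB97M-V/def2-TZVP//B3LYP-D3(BJ)/def2-SVP in the gas phase.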